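For the step `COC[C:9]1=[CH:8][C:7](=O)[C@H:2]1Cl>>COC/[C:9]([CH:8]=[C:7]=O)=[CH:2]\Cl`, how far along its path does the saddle point lie, and where does that place the step among its like?

C7-C2 breaks, C7-C8 rises to a double bond, C9-C2 rises to a double bond, and C8-C9 drops to a single bond. As drawn, from left to right, this step is an electrocyclic ring opening of a cyclobutenone to a vinylketene.

The reactant, `COC[C:9]1=[CH:8][C:7](=O)[C@H:2]1Cl`, is a cyclobutenone: a four-membered ring made of carbon alone, holding one ketone group and one carbon-carbon double bond. Read around the ring, the atoms run C9, C8, C7, C2, and C2 closes back onto C9. C9 and C8 share the ring double bond. C7 is the carbonyl carbon, with its oxygen doubly bound, and stands between C8 and C2. C2 is the saturated ring carbon: it carries one hydrogen and one chlorine, and it is the stereocentre of the reactant. C9 carries the methoxymethyl group, joined through its methylene carbon, and C8 carries one hydrogen.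

So the breaking bond joins the carbonyl carbon to the chlorine-bearing carbon, and the methoxymethyl group stands on C9, the ring neighbour of C2. C7-C2 is a ring bond, so its loss opens the ring.

The product, `COC/[C:9]([CH:8]=[C:7]=O)=[CH:2]\Cl`, is a vinylketene, an open chain that runs from the oxygen through C7 and C8 to C9 and ends at C2. C7 is now the ketene carbon, doubly bound to both its oxygen and C8, and carries no further group. C8 keeps its hydrogen and is joined to C9 by a single bond. C9 keeps the methoxymethyl group and is doubly bound to C2. C2 keeps its hydrogen and its chlorine, and it is now a vinyl carbon at the end of the chain, with the configuration of that double bond fixed in the drawing. Reactant and product are isomers, and both are drawn as neutral molecules with no formal charges.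

Energies are electronic, at B3LYP-D3(BJ)/def2-SVP in the gas phase, counted from the minimum at the reactant end of the path; how far a bond has come means the share made of its change in Wiberg bond order between the path's two ends. The step has a barrier of 21.9 kcal/mol and a reaction energy of -3.2 kcal/mol. At the saddle point C7-C2 measures 2.11 Å (bond order 0.41). The 632 steps of its class, computed alike, have a median of 59% for how far the breaking bond has come at the saddle point, and eight of ten lie between 56% and 63%; here it is 58%: this step lies inside that span. Up to a reaction energy of -1.5 kcal/mol, their median, these steps make up the half with the lower reaction energies, with saddle points at a median of 58%; the other half at 60%: in this class the bonds have come less far at the saddle points of the steps with the lower reaction energies; this step is of the half with the lower reaction energies. From class to class: of the 87 classes computed alike, the third whose median reaction energies are the most downhill (-107.9 kcal/mol to -31.5 kcal/mol) has its classes' saddle points at a median of 27%, the middle third 39%, the third at the uphill end (-9.5 kcal/mol to +39.7 kcal/mol) 51%; this step's class, at -1.5 kcal/mol, is of the last third; for related steps textbooks know this direction, the more downhill the earlier the saddle point, as the Hammond postulate. A next step of this step's class has 4 points to allow for around the class's median: eight of ten or more of its steps keep within that; less far the lower that next step's reaction energy.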